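The ring of atoms in which the bonds change is read from the reaction as drawn, `COC[N:3]=[N+:5]=[N-:4].CCO[C:2](C)=[CH2:8]>>CCO[C@@:2]1(C)[N:4]=[N:5][N:3](COC)[CH2:8]1`: at the saddle point, N3, N5, N4, C2 and C8 form a ring of five atoms. The step drawn here, read from left to right, is a 1,3-dipolar cycloaddition of an azide to an alkene. In `COC[N:3]=[N+:5]=[N-:4]`, the chain of three nitrogen atoms runs from N3, which carries the methoxymethyl group, through the formally positive N5 to the formally negative N4. In `[CH2:8]=[C:2](C)OCC`, the double bond joins C2, which carries a methyl group and an ethoxy group, to the methylene end C8. Two bonds form, N3-C8 and N4-C2. C8-C2 drops to a single bond. N3-N5 drops to a single bond as well. The product, `CCO[C@:2]1(C)[CH2:8][N:3](COC)[N:5]=[N:4]1`, contains a ring of five atoms with a double bond between N4 and N5, and C2 is now a ring carbon bearing both the methyl group and the ethoxy group.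

What does this step cost, what does it release, and how far apart do those numbers lie from one level to another? The saddle point and the minima on both sides were optimised at B3LYP-D3(BJ)/def2-SVP, and each of the other two levels is a single point on those structures. Throughout, energies are given in electronic energy at B3LYP-D3(BJ)/def2-SVP in the gas phase and a barrier is counted from the separated molecules, unless something else is named. For the optimised structures, the calculation yields a 19.5 kcal/mol barrier at B3LYP-D3(BJ)/def2-SVP in the gas phase, in electronic energy, above the separated molecules. Between the two sides of the reaction stands a reaction energy of -27.5 kcal/mol at B3LYP-D3(BJ)/def2-SVP in the gas phase, in electronic energy, between the separate, relaxed molecules of the two sides.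

The next single point keeps the functional and changes the basis set. It yields a 24.9 kcal/mol barrier at B3LYP-D3(BJ)/def2-TZVP//B3LYP-D3(BJ)/def2-SVP in the gas phase, in electronic energy, above the separated molecules. For the two sides, this single point has a reaction energy of -20.2 kcal/mol at B3LYP-D3(BJ)/def2-TZVP//B3LYP-D3(BJ)/def2-SVP in the gas phase, in electronic energy, between the separate, relaxed molecules of the two sides. With B3LYP-D3(BJ)/def2-SVP as the reference, B3LYP-D3(BJ)/def2-TZVP//B3LYP-D3(BJ)/def2-SVP gives a barrier, counted from the separated molecules, that is 5.4 kcal/mol higher, in electronic energy in the gas phase.

The remaining single point keeps the basis set of the optimisation and changes the functional. Its barrier is a 24.2 kcal/mol barrier at ωB97X-D/def2-SVP//B3LYP-D3(BJ)/def2-SVP in the gas phase, in electronic energy, above the separated molecules. Its value for the two sides is a reaction energy of -34.2 kcal/mol at ωB97X-D/def2-SVP//B3LYP-D3(BJ)/def2-SVP in the gas phase, in electronic energy, between the separate, relaxed molecules of the two sides. With B3LYP-D3(BJ)/def2-SVP as the reference, ωB97X-D/def2-SVP//B3LYP-D3(BJ)/def2-SVP gives a barrier, counted from the separated molecules, that is 4.7 kcal/mol higher, in electronic energy in the gas phase. Outside that comparison, ωB97M-V/def2-TZVP, which benchmarks usually find more accurate, gives this step a barrier of 27.8 kcal/mol and a reaction energy of -30.2 kcal/mol on the same geometries.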